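We put the step on the board: `C/[N+:1]([O-:8])=[CH:4]/c1ccc(F)cc1.FC(F)(F)C[C:7]#[CH:2]>>C[N:1]1[O:8][C:7](CC(F)(F)F)=[CH:2][C@H:4]1c1ccc(F)cc1`. On the left, C4 carries one hydrogen and a para-fluorophenyl ring, and it is double-bonded to N1. N1 bears a methyl group and O8, with a formal positive charge on N1 and a formal negative charge on O8. In the second molecule, C2 is the terminal alkyne carbon with its hydrogen, and C7 carries a trifluoroethyl group.

As drawn, from left to right, this step is a 1,3-dipolar cycloaddition of a nitrone to an alkyne.

We draw C4-C2 as a new bond and O8-C7 as a new bond, C2-C7 drops from a triple to a double bond, and C4-N1 drops to a single bond. The product is drawn with a five-membered ring.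

What would a forecaster make of this from the structures alone? The forecaster reasoned that the trifluoroethyl group on C7 should make the alkyne a somewhat better acceptor toward the nitrone. It judged that conjugation of the fluorophenyl ring with the nitrone should steady the reactant and cost a little in the barrier. The forecaster expected the linear alkyne fragment to have to bend toward the product geometry, so the barrier should sit somewhat above that of a comparable alkene. The forecaster expected the step to release energy, with two pi bonds traded for two sigma bonds and a ring double bond. The forecaster thought the carbon-oxygen linkage in the product would add stability, while the lost conjugation of the nitrone with the aryl ring would pull slightly the other way.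

Now we turn to the calculation. So that we all mean one thing on this board, what follows is electronic energy at ωB97M-V/def2-TZVP on geometries from B3LYP-D3(BJ)/def2-SVP in the gas phase, with each barrier counted from the separated molecules, wherever nothing else is named. The saddle point stands at a barrier that comes to 13.6 kcal/mol in electronic energy above the separated molecules at ωB97M-V/def2-TZVP//B3LYP-D3(BJ)/def2-SVP in the gas phase. On the height of this climb, the blind forecast of 16.0 kcal/mol for the barrier in electronic energy above the separated molecules at ωB97M-V/def2-TZVP//B3LYP-D3(BJ)/def2-SVP in the gas phase turned out 2.4 kcal/mol too high.

Where do we start the count? The separated molecules are one zero, and the complex of the two partners is another. The same saddle point then shows a barrier that comes to 22.0 kcal/mol in electronic energy above the complex of the two partners at ωB97M-V/def2-TZVP//B3LYP-D3(BJ)/def2-SVP in the gas phase. Counted from the complex of the two partners the barrier in electronic energy at B3LYP-D3(BJ)/def2-SVP in the gas phase is 11.9 kcal/mol higher than counted from the separated molecules. The depth of the complex is no sharp number here: in a double-zeta basis close partners borrow each other's basis functions, and that lowers both the complex and the transition state by a few kcal/mol against the separated molecules.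

Next we keep the structures as they are and change only the method on the board. One set of structures, the saddle point and the minima on both sides as optimised at B3LYP-D3(BJ)/def2-SVP, gives a barrier in electronic energy above the separated molecules in the gas phase of 9.7 kcal/mol at B3LYP-D3(BJ)/def2-SVP, 16.9 kcal/mol at B3LYP/6-31G(d), 12.5 kcal/mol at PBE0-D3(BJ)/def2-TZVP, 11.7 kcal/mol at ωB97X-D/def2-SVP and 13.6 kcal/mol at ωB97M-V/def2-TZVP. We take the shifts one at a time. Set against B3LYP-D3(BJ)/def2-SVP, B3LYP/6-31G(d)//B3LYP-D3(BJ)/def2-SVP raises the barrier, counted from the separated molecules, by 7.2 kcal/mol; both barriers are in electronic energy in the gas phase. Next on the board, set against B3LYP-D3(BJ)/def2-SVP, PBE0-D3(BJ)/def2-TZVP//B3LYP-D3(BJ)/def2-SVP raises the barrier, counted from the separated molecules, by 2.8 kcal/mol; both barriers are in electronic energy in the gas phase. Then, set against B3LYP-D3(BJ)/def2-SVP, ωB97X-D/def2-SVP//B3LYP-D3(BJ)/def2-SVP raises the barrier, counted from the separated molecules, by 2.0 kcal/mol; both barriers are in electronic energy in the gas phase.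

Going from the gas phase to a conductor-like polarizable continuum model of toluene at B3LYP-D3(BJ)/def2-SVP, in electronic energy, raises the barrier, counted from the separated molecules, by 2.1 kcal/mol, and going from the gas phase to the SMD (solvation model based on density) continuum model of toluene at B3LYP-D3(BJ)/def2-SVP, in electronic energy, raises the barrier, counted from the separated molecules, by 2.2 kcal/mol. Going from the gas phase to a conductor-like polarizable continuum model of acetonitrile at B3LYP-D3(BJ)/def2-SVP, in electronic energy, raises the barrier, counted from the separated molecules, by 3.8 kcal/mol, and going from the gas phase to the SMD (solvation model based on density) continuum model of acetonitrile at B3LYP-D3(BJ)/def2-SVP, in electronic energy, raises the barrier, counted from the separated molecules, by 3.4 kcal/mol.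

Now we follow the path to where it leads. The step closes with a reaction energy of -39.5 kcal/mol in electronic energy between the minima at the two ends of the path at ωB97M-V/def2-TZVP//B3LYP-D3(BJ)/def2-SVP in the gas phase. Beside it stands a reaction energy of -33.0 kcal/mol in electronic energy between the minima at the two ends of the path at B3LYP-D3(BJ)/def2-SVP in the gas phase. The calculation also gives a reaction energy of -48.0 kcal/mol in electronic energy between the separate, relaxed molecules of the two sides at ωB97M-V/def2-TZVP//B3LYP-D3(BJ)/def2-SVP in the gas phase. The blind forecast of -40.0 kcal/mol for the reaction energy in electronic energy between the separate, relaxed molecules of the two sides at ωB97M-V/def2-TZVP//B3LYP-D3(BJ)/def2-SVP in the gas phase turned out 8.0 kcal/mol too high.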